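Bonds to make and break, read off `COC(=O)c1ccc([C:8]#[N+:2][CH-:7]/[CH:3]=[N:6]/C)cc1>>COC(=O)c1ccc(-[c:8]2[n:6](C)[cH:3][cH:7][n:2]2)cc1`: C8-N6 forms, and no bond breaks. As drawn, from left to right, this step is a ring closure of a C-imidoyl nitrile ylide to an imidazole. The reactant is an open chain of five atoms attached to a benzene ring. That ring carries a methyl ester group and, para to it, C8. C8 is triply bonded to N2, which bears a formal plus charge. N2 is joined to C7, a carbon with one hydrogen and a formal minus charge. C7 is joined to C3, also a carbon with one hydrogen, and C3 is double-bonded to N6, whose other substituent is a methyl group. The two ends of the chain are C8 and N6, so the new bond C8-N6 closes a five-membered ring. C7-C3 rises to a double bond and C3-N6 drops to a single bond. C8-N2, drawn triple in the reactant, stands in the product as a ring bond of the imidazole. The product carries no formal charge. C8 now bears the benzene ring and has N2 and N6 as its ring neighbours. N6 now has three bonds to carbon: to the methyl group, to C3 and to C8. N2 bears no substituent. Counted from the reactant at its lowest located minimum: electronic energies, gas phase, geometries from B3LYP-D3(BJ)/def2-SVP throughout. The barrier of this step: 2.2 kcal/mol at M06-2X/def2-TZVP; 0.9 kcal/mol at ωB97M-V/def2-TZVP; the move, -1.3 kcal/mol. Computed alike, 77 steps of its class show a median move of -1.3 kcal/mol; eight of ten moves range from -1.8 kcal/mol to +0.8 kcal/mol: this step lies inside that span. The allowance is larger than the size of the class's median move, -1.3 kcal/mol, and carries more weight; take the barrier at M06-2X/def2-TZVP of a next step computed alike and add the median of its class; the barrier at ωB97M-V/def2-TZVP should lie within 2.1 kcal/mol of that: in the class itself that held for eight of ten or more of the steps. If nothing is added, this step's barrier at M06-2X/def2-TZVP is 1.3 kcal/mol off the one at ωB97M-V/def2-TZVP; adding the median gives 0.9 kcal/mol and leaves 0.0 kcal/mol: within the allowance. The 77 steps counted include this step.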